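In the ring of `O=c1o[cH:7][c:5](Cl)[cH:6][cH:9]1`, C7 is bonded to the ring oxygen, C9 stands next to the lactone carbonyl carbon, and chlorine sits on C5, the neighbour of C7. In `CC(=O)[C:2]#[CH:3]`, the acetyl group sits on C2, while C3 carries a hydrogen. The whole step is drawn as `O=c1o[cH:7][c:5](Cl)[cH:6][cH:9]1.CC(=O)[C:2]#[CH:3]>>CC(=O)[C:2]1=[CH:3][C@H:9]2C(=O)O[C@@H:7]1[C:5](Cl)=[CH:6]2`. As drawn, from left to right, this step is a Diels-Alder reaction of a 2-pyrone with an alkyne. Two bonds form, C9-C3 and C7-C2, and C6-C5 gains double-bond character in the product, while C2-C3 drops from a triple to a double bond, and C5-C7 and C6-C9 become single bonds.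

The forecaster reasoned that the ring would be a reluctant diene, since its delocalisation through the ring oxygen and the lactone carbonyl would have to be surrendered in the transition state. The acetyl group should lower the empty orbital of the alkyne and make it a good partner for C7, though the forecaster was probably wrong to pick C7, since the ring oxygen and the lactone carbonyl make C9 the nucleophilic end of the diene. The forecaster mistakenly reasoned that joining C7 to the substituted carbon C2 would leave the best polar matching unused, so it expected a barrier on the high side; that matching, C9 with the electrophilic C3, is in fact the one drawn. The chlorine on C5 was thought to dampen the diene only slightly. For the whole step, the new bonds should make the balance strongly favourable. The lost ring stabilisation and the new bicyclic bridge should offset part of that gain, and the step should still run downhill.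

What follows is electronic energy at ωB97M-V/def2-TZVP on geometries from B3LYP-D3(BJ)/def2-SVP in the gas phase wherever nothing else is named, with each barrier counted from the separated molecules. For the climb to the saddle point, the calculation arrives at a barrier of 18.5 kcal/mol in electronic energy above the separated molecules at ωB97M-V/def2-TZVP//B3LYP-D3(BJ)/def2-SVP in the gas phase. The blind forecast of 26.0 kcal/mol for the barrier in electronic energy above the separated molecules at ωB97M-V/def2-TZVP//B3LYP-D3(BJ)/def2-SVP in the gas phase came out 7.5 kcal/mol too high.

Zero-point energy is the vibrational energy that a molecule retains even at absolute zero. Including it brings a barrier of 19.4 kcal/mol in electronic energy with zero-point energy above the separated molecules at ωB97M-V/def2-TZVP//B3LYP-D3(BJ)/def2-SVP in the gas phase. Enthalpy comes next, with a barrier of 18.9 kcal/mol in enthalpy above the separated molecules at ωB97M-V/def2-TZVP//B3LYP-D3(BJ)/def2-SVP in the gas phase. The step to free energy yields a barrier of 32.2 kcal/mol in free energy (harmonic, 1 atm) above the separated molecules at ωB97M-V/def2-TZVP//B3LYP-D3(BJ)/def2-SVP in the gas phase. The treatment of low modes gives a barrier of 33.0 kcal/mol in free energy (low modes after Grimme, 1 atm) above the separated molecules at ωB97M-V/def2-TZVP//B3LYP-D3(BJ)/def2-SVP in the gas phase. With the other standard state, the calculation has a barrier of 30.3 kcal/mol in free energy (harmonic, 1 M) above the separated molecules at ωB97M-V/def2-TZVP//B3LYP-D3(BJ)/def2-SVP in the gas phase. Both changes applied at once give a barrier of 31.1 kcal/mol in free energy (low modes after Grimme, 1 M) above the separated molecules at ωB97M-V/def2-TZVP//B3LYP-D3(BJ)/def2-SVP in the gas phase.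

Turning to other functionals, keeping the structures of the saddle point and of the minima on both sides as B3LYP-D3(BJ)/def2-SVP gave them, the barrier in electronic energy above the separated molecules in the gas phase is 14.2 kcal/mol at B3LYP-D3(BJ)/def2-SVP, 18.7 kcal/mol at M06-2X/def2-TZVP, 11.5 kcal/mol at PBE0-D3(BJ)/def2-SVP, 19.5 kcal/mol at ωB97X-D/6-311+G(d,p) and 18.5 kcal/mol at ωB97M-V/def2-TZVP. Set against the functional of the geometries, in electronic energy in the gas phase, the change from B3LYP-D3(BJ)/def2-SVP to M06-2X/def2-TZVP//B3LYP-D3(BJ)/def2-SVP raises the barrier, counted from the separated molecules, by 4.5 kcal/mol. In electronic energy in the gas phase, the change from B3LYP-D3(BJ)/def2-SVP to PBE0-D3(BJ)/def2-SVP//B3LYP-D3(BJ)/def2-SVP lowers the barrier, counted from the separated molecules, by 2.7 kcal/mol. In electronic energy in the gas phase, the change from B3LYP-D3(BJ)/def2-SVP to ωB97X-D/6-311+G(d,p)//B3LYP-D3(BJ)/def2-SVP raises the barrier, counted from the separated molecules, by 5.3 kcal/mol.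

The step ends in the bridged lactone `CC(=O)C1=C[C@@H]2C=C(Cl)[C@H]1OC2=O`. The path has a reaction energy of -34.5 kcal/mol in electronic energy between the minima at the two ends of the path at B3LYP-D3(BJ)/def2-SVP in the gas phase. Its two ends also show a reaction energy of -38.4 kcal/mol in electronic energy between the minima at the two ends of the path at ωB97M-V/def2-TZVP//B3LYP-D3(BJ)/def2-SVP in the gas phase. The free molecules show a reaction energy of -47.0 kcal/mol in electronic energy between the separate, relaxed molecules of the two sides at ωB97M-V/def2-TZVP//B3LYP-D3(BJ)/def2-SVP in the gas phase. The blind forecast of -22.0 kcal/mol for the reaction energy in electronic energy between the separate, relaxed molecules of the two sides at ωB97M-V/def2-TZVP//B3LYP-D3(BJ)/def2-SVP in the gas phase came out 25.0 kcal/mol too high.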